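The forecaster thought at once of an electrocyclic ring opening. I start from the same place: `CC(=O)[C:7]1(C)[CH:8]=[CH:2][NH:4]1`. The ring has four atoms, C7, C8, C2 and N4. C7 carries a methyl group and an acetyl group. N4 carries a hydrogen. The product is `[H]/[N:4]=[CH:2]\[CH:8]=[C:7](\C)C(C)=O`, an open chain.

I read the changes off the drawing. C7-N4 breaks. C7-C8 rises to a double bond. C8-C2 drops to a single bond. C2-N4 rises to a double bond. All four ring atoms take part.

Now the forecast itself. The forecaster reasoned that the carbon-nitrogen single bond would be weaker than a carbon-carbon one. It reasoned that the lone pair on nitrogen could join the forming pi bond at the start of the stretch. The ring bond should then be easier to pull apart. The forecaster argued that the acetyl group would end up conjugated with the new double bond, and that it would stabilise the stretched transition state. From these thoughts the forecaster expected a barrier below that of an all-carbon four-membered ring. For the geometry, the forecaster pictured the breaking bond stretched beyond its resting length but still partly intact. The forecaster judged that the pi system would be only partly shifted, so the saddle point should lie midway.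

I turn to the calculation, geometry before energy. The ring bond begins as C7-N4 at 1.51 Å at the reactant end of the path. At the saddle point the calculation gives C7-N4 at 2.12 Å at the transition state. On the course of the path, the path has a single stage.

How far have the bonds moved? One convention: by bond order is meant the Wiberg bond order in the IAO basis, by charge the IAO charge, at B3LYP-D3(BJ)/def2-SVP. The calculation gives C7-N4 with a bond order of 0.54 at the transition state and C2-N4 with a bond order of 1.30. The carbon framework shows C7-C8 with a bond order of 1.22 and C8-C2 with a bond order of 1.65. As a measure of progress, C7-N4 has covered 47% of the way to its product bond order.

Does charge build up across the breaking bond? The reactant has 0.11 e on C7 at the reactant end of the path and -0.39 e on N4. The saddle point has 0.08 e on C7 at the transition state and -0.42 e on N4.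

Now I need the height. A second convention: what follows is electronic energy at ωB97M-V/def2-TZVP on geometries from B3LYP-D3(BJ)/def2-SVP in the gas phase wherever nothing else is named, with each barrier counted from the minimum at the reactant end of the path. For the three methods, the same saddle point gives a barrier in electronic energy above the minimum at the reactant end of the path in the gas phase of 32.3 kcal/mol at B3LYP-D3(BJ)/def2-SVP, 36.8 kcal/mol at M06-2X/def2-TZVP and 35.6 kcal/mol at ωB97M-V/def2-TZVP. For the whole step the calculation gives a reaction energy of -12.7 kcal/mol in electronic energy between the minima at the two ends of the path at ωB97M-V/def2-TZVP//B3LYP-D3(BJ)/def2-SVP in the gas phase.

I go through the items one at a time. On the breaking bond: the blind forecast of 2.05 Å for C7-N4 at the transition state came out 0.07 Å too short, which counts as a hit. On the place of the saddle point: the blind forecast that the transition state would be central holds: the saddle point is central. On the height: the blind forecast of 24.0 kcal/mol for the barrier in electronic energy above the minimum at the reactant end of the path at ωB97M-V/def2-TZVP//B3LYP-D3(BJ)/def2-SVP in the gas phase came out 11.6 kcal/mol too low.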